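`C/[N:4]=[N+:1](\C)[N-:8]C(=O)CC#N.Br[C:3]#[CH:5]`

One group separates the two reactions: the substituent on C3 of the alkyne is bromine in the bromo member, `C#CBr`, and a methyl group in the methyl member, `C#CC`. Both alkynes meet the same partner, `C/[N:4]=[N+:1](\C)[N-:8]C(=O)CC#N`, in which N4 bears a methyl group and a double bond to N1, N1 bears a methyl group and the formal positive charge, and N8 bears the formal negative charge and an acyl chain ending in a cyano group. The bromo reaction is drawn as `C/[N:4]=[N+:1](\C)[N-:8]C(=O)CC#N.Br[C:3]#[CH:5]>>C[N:4]1[N:1](C)[N:8](C(=O)CC#N)[CH:5]=[C:3]1Br`, and the methyl reaction as `C/[N:4]=[N+:1](\C)[N-:8]C(=O)CC#N.C[C:3]#[CH:5]>>C[N:4]1[N:1](C)[N:8](C(=O)CC#N)[CH:5]=[C:3]1C`. The varied group stands directly on an atom that gains a bond: N4-C3 forms at C3, and N8-C5 forms at the other alkyne carbon, which carries hydrogen. N4-N1 drops to a single bond. The product of the bromo reaction, `C[N:4]1[C:3](Br)=[CH:5][N:8](C(=O)CC#N)[N:1]1C`, contains a ring of five atoms, with a double bond between C3 and C5.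

Three questions arise from this single change. How high is the barrier with each group on C3? Does the new bond at C3 look different between the two members, and what of the new bond at C5? Where does each reaction end?

For the energies, what follows is electronic energy at ωB97M-V/def2-TZVP on geometries from B3LYP-D3(BJ)/def2-SVP in the gas phase wherever nothing else is named, with each barrier counted from the separated molecules. As computed, going from the methyl member to the bromo member lowers the barrier in electronic energy above the separated molecules at ωB97M-V/def2-TZVP//B3LYP-D3(BJ)/def2-SVP in the gas phase by 2.6 kcal/mol, from 13.5 kcal/mol to 10.9 kcal/mol.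

For the progress of the bonds, the bond orders are of Wiberg's kind, in the IAO basis, at B3LYP-D3(BJ)/def2-SVP. What happens at N4-C3, the new bond on the varied atom, and how evenly do the two new bonds form? The two members are about the same in the N4-C3 distance, the mean share of their change in bond order that the two forming bonds have made and the synchronicity, all at the transition state. The next bond to examine is N8-C5, at the alkyne carbon that carries hydrogen. N8-C5 at the transition state of the bromo member, 2.16 Å, is longer than that bond at the transition state of the methyl member, 2.12 Å.

Within the bromo member, N4-C3 at the transition state of the bromo member, 2.18 Å, and N8-C5, 2.16 Å, are about the same, and N8-C5 and N4-C3 are about equally far along at the transition state of the bromo member. Within the methyl member, N4-C3 at the transition state of the methyl member, 2.17 Å, is longer than N8-C5, 2.12 Å, while N8-C5 and N4-C3 are about equally far along at the transition state of the methyl member. Along the path, the transition state is early in both members.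

Now the end of the step. In the calculation, the reaction energy in electronic energy between the separate, relaxed molecules of the two sides at ωB97M-V/def2-TZVP//B3LYP-D3(BJ)/def2-SVP in the gas phase for the methyl member, -60.8 kcal/mol, is higher than that for the bromo member, -65.1 kcal/mol.

Finally, for the two barriers, the barrier in electronic energy above the separated molecules at B3LYP-D3(BJ)/def2-SVP in the gas phase for the methyl member, 7.9 kcal/mol, is higher than that for the bromo member, 5.4 kcal/mol.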